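`C[C:10](=[O:4])[CH:1]=[C:3]=[O:9].C1CC1[CH:5]=[O:8]>>C[C:10]1=[CH:1][C:3](=[O:9])[O:8][C@H:5](C2CC2)[O:4]1`

`c1ccc(O[C:10]([CH:1]=[C:3]=[O:9])=[O:4])cc1.C1CC1[CH:5]=[O:8]>>c1ccc(O[C:10]2=[CH:1][C:3](=[O:9])[O:8][C@@H:5](C3CC3)[O:4]2)cc1`

One class holds both reactions shown: taken from left to right as drawn, either one is a [4+2] cycloaddition of an alpha-oxoketene with a carbonyl compound to a 1,3-dioxin-4-one.

The methyl member and the phenoxy member have the same second molecule on the left-hand side: an aldehyde whose carbonyl carbon C5 carries a cyclopropyl group and a hydrogen, with O8 as its carbonyl oxygen. The other left-hand molecule in each member is an alpha-oxoketene, a chain in which the ketene carbon C3 carries O9 and is doubly bonded to C1, C1 is singly bonded to C10, and C10 is a carbonyl carbon with the oxygen O4. Each right-hand side is one molecule, and that molecule holds a six-membered ring. The ring runs through C10, C1, C3, O8, C5 and O4 and back to C10, with O9 outside it on C3 and the cyclopropyl group outside it on C5. Two bonds stand only on the right-hand side: O4-C5 and C3-O8 form. No pair of atoms bonded on the left-hand side is parted entirely. O4-C10, C1-C3 and C5-O8 each drop to a single bond, and C10-C1 rises to a double bond. The one changed group stands on C10: a methyl group in the methyl member, and a phenoxy group, bonded through its oxygen, in the phenoxy member. On each side of each reaction it sits directly on C10, an atom whose bonds change, and next to O4, one end of the new O4-C5 bond.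

Only the kind of energy changes; level and medium stay B3LYP-D3(BJ)/def2-SVP and the gas phase; structures are not part of the comparison: reactants and products are those of B3LYP-D3(BJ)/def2-SVP, and so are the harmonic frequencies; which member has the lower, that is the more negative, reaction energy is said only for differences above 1.0 kcal/mol; right-hand side less left-hand side, taken between the separate, relaxed molecules of the two sides: that is either member's reaction energy; in the free energies the temperature is 298.15 K and each molecule is an ideal gas at 1 atm; both reactions join two molecules into one; the entropy lost with the free motion of two molecules enters only the free energy, with a plus sign. Taken in electronic energy, the reaction energy is -30.4 kcal/mol in the methyl member's case and -18.0 kcal/mol in the phenoxy member's: the methyl member is lower in reaction energy by 12.4 kcal/mol. The reaction energies in free energy are -11.0 kcal/mol (the methyl member) and 0.4 kcal/mol (the phenoxy member), so that the methyl member lies 11.4 kcal/mol lower. The phenoxy member's reaction energy less the methyl member's equals the energy of an exchange on paper, in which the phenoxy member's reaction runs forwards and the methyl member's backwards. Between electronic energy and free energy the shifts in reaction energy are +19.4 kcal/mol for the methyl member, +18.4 kcal/mol for the phenoxy member; that takes the difference from +12.4 kcal/mol to +11.4 kcal/mol: a change of 1.0 kcal/mol. The count for this class covers 824 pairs built from 468 reactions: by size, reaction energies shift by 19.7 kcal/mol in the median and differences change by 0.4 kcal/mol; eight in ten differences change by no more than 0.8 kcal/mol; of 551 pairs with a lower member in electronic energy, that member is still the lower in free energy in 498, the other one in 3, and the call is too close in 50; this pair is part of that count. If a further pair from the class is to be judged, estimate the difference in free energy by the one in electronic energy; eight times out of ten the two lie within 0.8 kcal/mol; the ranking is kept in 498 of 551 ranked pairs; single reaction energies are shifted at least twice as much, 19.7 kcal/mol against 0.4 kcal/mol in the median; the counts compare one setting with the other and give no verdict on the harmonic treatment. Carried over unchanged, this pair's difference would be off by 1.0 kcal/mol, outside the 0.8 kcal/mol allowed; in electronic energy as in free energy, the lower reaction energy belongs to the methyl member.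

How often such an estimate holds was counted on some computed cases of the class; for further cases it may hold less often.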